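`CCC[C@@:9]1([N:3](C)C)[N:1]=[N:8]1`

C9 carries two groups outside its ring: a straight propyl chain, joined through its methylene end, and a dimethylamino group, joined through N3, which bears two methyl groups. The two remaining bonds of C9 run to N1 and N8, and C9 bears no hydrogen. The reaction as drawn is `CCC[C@@:9]1([N:3](C)C)[N:1]=[N:8]1>>CCC[C:9][N:3](C)C.[N:1]#[N:8]`. The step drawn here, read from left to right, is a loss of dinitrogen from a diazirine to a carbene. The reactant `CCC[C:9]1([N:3](C)C)[N:1]=[N:8]1` contains a three-membered ring of one carbon and two nitrogen atoms. C9 is the saturated ring atom and has four neighbours: N1, N8, N3 and the methylene carbon of the propyl chain. N1 and N8 are joined by a double bond inside the ring, and neither nitrogen bears a substituent or a hydrogen. N3 has three neighbours, C9 and the two methyl carbons. No atom carries a formal charge in the drawing of the reactant or of either product. Two bonds break in this step, C9-N1 and C9-N8, and no bond forms between atoms that are unbonded in the reactant. The ring is gone from both products. N1 and N8 make up the separate molecule `[N:1]#[N:8]`, in which N1-N8 is drawn as a triple bond and each nitrogen has a single neighbour. The other product, `CCC[C:9][N:3](C)C`, is open-chain, and C9 now bears two substituents, the propyl chain and the dimethylamino group, as a neutral carbene carbon. C9-N3 is drawn as a single bond on both sides of the arrow.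

Barriers from the reactant at its lowest located minimum, in electronic energy, in the gas phase, on geometries optimised at B3LYP-D3(BJ)/def2-SVP. 17.1 kcal/mol at B3LYP-D3(BJ)/def2-SVP, 13.6 kcal/mol at B3LYP-D3(BJ)/def2-TZVP: this step's barrier moves by -3.5 kcal/mol between the two. That move has a median of -4.4 kcal/mol in its class (56 steps computed alike) and runs from -5.3 kcal/mol to -3.3 kcal/mol in eight of ten: this step lies inside that span. What to allow for on a next step of this class computed alike: 1.1 kcal/mol around the barrier at B3LYP-D3(BJ)/def2-SVP with the class's median added, as in eight of ten or more of these steps. On this step itself 17.1 kcal/mol with the median added gives 12.7 kcal/mol, 0.9 kcal/mol from the 13.6 kcal/mol at B3LYP-D3(BJ)/def2-TZVP: within that allowance; without the median added the miss is 3.5 kcal/mol; this step is one of the 56 steps counted.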